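`N#CC[C:3](CC#N)=[C:7]=O.FC(F)(F)[C:2]#[CH:9]`

Which bonds have to be made and broken among C3, C7, C2 and C9 in `N#CC[C:3](CC#N)=[C:7]=O.FC(F)(F)[C:2]#[CH:9]>>N#CC[C:3]1(CC#N)[C:7](=O)[CH:9]=[C:2]1C(F)(F)F`?

As drawn, from left to right, this step is a [2+2] cycloaddition of a ketene with an alkyne to a cyclobutenone.

What are the molecules on each side? On the left stand two: the ketene `N#CC[C:3](=[C:7]=O)CC#N`, whose cumulated chain runs from C3 through C7 to oxygen, and the alkyne `[CH:9]#[C:2]C(F)(F)F`, whose triple bond is C9-C2. On the right stands one: the cyclobutenone `N#CCC1(CC#N)C(=O)C=C1C(F)(F)F`.

Which bonds are new? C3-C2 forms, and C7-C9 forms. Each links a carbon of the ketene to a carbon of the alkyne, and the two new bonds close a four-membered ring.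

Which bonds are gone? No atom leaves either molecule, and no pair of bonded atoms comes apart. What disappears is bond multiplicity: C3-C7, double in the ketene, drops to a single bond, and C9-C2, triple in the alkyne, stands as a double bond in the product.

What sits at the reacting atoms? C3 carries two cyanomethyl groups. C7 carries the oxygen, a carbonyl oxygen in the product. C2 carries the trifluoromethyl group, and C9 carries the alkyne's one hydrogen. The new bonds pair these ends in one way: the carbon with the two cyanomethyl groups is bonded to the carbon with the trifluoromethyl group, and the carbonyl carbon is bonded to the carbon with the hydrogen.

Each reaction energy is the difference between the separate, relaxed molecules of the two sides: what the product side has, less what the reactant side has; a single level serves throughout, B3LYP-D3(BJ)/def2-SVP in the gas phase, for geometries and harmonic frequencies too; in this class two molecules become one. In electronic energy the reaction energy is -51.5 kcal/mol, with zero-point energy -47.9 kcal/mol: this step's correction comes to +3.6 kcal/mol. Zero-point energy is what vibrations hold even at absolute zero, and the correction is its change from the reactant side to the product side; where two molecules join, part of their translation and rotation turns into new vibrations, which add to the product side's zero-point energy. Over all 30,156 computed steps in which two molecules become one, whatever their class, none larger than 28 non-hydrogen atoms, the median of the corrections is +4.5 kcal/mol and four in five fall between +3.4 kcal/mol and +5.6 kcal/mol; a step of an unknown class can go by the rule by the count of molecules: add 4.5 kcal/mol to its electronic reaction energy, with a margin of 1.1 kcal/mol. That margin comes from the classes counted, most of them cycloadditions, and holds less often outside them. Taken by itself, this class has 108 counted steps with a median correction of +3.9 kcal/mol, and +3.4 kcal/mol to +5.1 kcal/mol holds four in five; this step's own correction lies inside that range. On a further step of the class the estimate of the reaction energy with zero-point energy is its electronic reaction energy plus 3.9 kcal/mol, with a margin of 1.2 kcal/mol (how far that range reaches from its median: at least four in five of the counted steps stay within that margin); the two margins come from how far the corrections scatter; the error of the level itself is in neither. For this step the count of molecules alone leads to -47.0 kcal/mol, the calculation to -47.9 kcal/mol: a gap of 0.9 kcal/mol, inside the count's margin of 1.1 kcal/mol. The class's rule, worked likewise: -51.5 kcal/mol plus 3.9 kcal/mol gives -47.6 kcal/mol, and that lies 0.3 kcal/mol from the computed -47.9 kcal/mol, inside the class's margin of 1.2 kcal/mol; here the class's rule comes nearer.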